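At the reactant end of the path two species lie side by side, with every bond still as drawn. One is the formate anion `[O:9]=[CH:1][O-:4]`, in which C1 carries one hydrogen and two oxygens: O9 is drawn with a double bond and O4 with the negative charge. The other is `FC(F)(F)[CH2:3][Br:5]`, where the methylene carbon C3 stands between a trifluoromethyl group and the bromine Br5. The products are the formate ester `FC(F)(F)[CH2:3][O:4][CH:1]=[O:9]` and free bromide `[Br-:5]`. Reading one side against the other, the bookkeeping is brief. O4-C3 forms, and this is the only new bond. C3-Br5 breaks, and the negative charge that was drawn on O4 ends on Br5. C3 keeps its two hydrogens and its trifluoromethyl group throughout.

The drawn structures leave several things open. How high does the energy stand at its top? Where in the course of the bond changes does that top lie? How long are the two bonds at C3 near either end of the stretch in which they change? Does the path pass through one stage or through several?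

Two conventions are needed for the answers. On the energies, what follows is electronic energy at B3LYP-D3(BJ)/ma-def2-SVP (with p functions on hydrogen) in a conductor-like polarizable continuum model of acetonitrile wherever nothing else is named, with each barrier counted from the complex of the two partners; the geometries were optimised in that medium too. On the measures of bonding, by bond order is meant the Wiberg bond order in the IAO basis, by charge the IAO charge.

The place to look at the outset is C3, with O4 on one side of it and Br5 on the other. In the calculation, 2% into the stretch of the path in which the bonds change, the electronic energy at B3LYP-D3(BJ)/ma-def2-SVP (with p functions on hydrogen) in a conductor-like polarizable continuum model of acetonitrile stands at 9.5 kcal/mol above the complex of the two partners; O4-C3 is 2.58 Å long (bond order 0.04), C3-Br5 is 2.05 Å long (0.92).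

The next thing to ask about is the top of the profile. The computed path has a barrier of 20.3 kcal/mol in electronic energy above the complex of the two partners at B3LYP-D3(BJ)/ma-def2-SVP (with p functions on hydrogen) in a conductor-like polarizable continuum model of acetonitrile. A single-point energy on the same geometries yields a barrier of 23.2 kcal/mol in electronic energy above the complex of the two partners at ωB97M-V/def2-TZVP//B3LYP-D3(BJ)/ma-def2-SVP (with p functions on hydrogen) in a conductor-like polarizable continuum model of acetonitrile. As for its position, the transition state lies at 50% of the stretch of the path in which the bonds change. A second way of locating it uses the bonds themselves: judged by how far the bond changes have come, the transition state is central.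

How do the two bonds at C3 progress along this stretch? For the bond to oxygen, O4-C3 reaches half of its change at 61% of the stretch of the path in which the bonds change. For the bond to bromine, C3-Br5 reaches half of its change at 52% of that stretch. On the shape of the profile as a whole, the path has a single stage.

What remains is the product end, where the same three atoms are to be inspected once again: the oxygen of the ester linkage, the methylene carbon, and the departing bromide. Close to the end of the bond changes the calculation shows the following state of affairs, namely that 96% into the stretch of the path in which the bonds change, the electronic energy at B3LYP-D3(BJ)/ma-def2-SVP (with p functions on hydrogen) in a conductor-like polarizable continuum model of acetonitrile stands at 0.4 kcal/mol below the complex of the two partners; O4-C3 is 1.55 Å long (bond order 0.84), C3-Br5 is 2.82 Å long (0.07).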